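`Clc1ccc([C:8]#[N+:6][S-:7])cc1.c1cc([C:3]#[CH:9])co1>>Clc1ccc(-[c:8]2[n:6][s:7][cH:9][c:3]2-c2ccoc2)cc1`

`Clc1ccc([C:8]#[N+:6][S-:7])cc1.C[C:3]#[CH:9]>>C[c:3]1[c:8](-c2ccc(Cl)cc2)[n:6][s:7][cH:9]1`

One class holds both reactions shown: taken from left to right as drawn, either one is a 1,3-dipolar cycloaddition of a nitrile sulfide to an alkyne.

Both reactions share one left-hand molecule, the nitrile sulfide with its atoms in the chain S7, N6, C8 and a chlorophenyl group on C8. Its partner on the left-hand side is in each case a terminal alkyne with the triple bond C3-C9, a hydrogen on C9 and a substituent on C3. In the 3-furyl member that substituent is the 3-furyl group, and in the methyl member it is the methyl group. The right-hand side of each reaction is a single molecule with a five-membered ring made up of C8, N6, S7, C9 and C3. Two bonds form in each reaction, C8-C3 and S7-C9, and these close the ring. As drawn, no bond between the labelled atoms breaks outright. The triple bonds C8-N6 and C3-C9 of the left-hand side are gone, and each of these atom pairs is joined by a ring bond on the right-hand side. The formal charges on N6 and S7 are also gone. The one group changed from member to member is the substituent on C3, and it sits directly on an atom whose bonds change. On the left-hand side C3 is an alkyne carbon, and on the right-hand side it is the ring carbon between C8 and C9.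

Gas phase and electronic energy are common to the four reaction energies; both reaction energies are defined alike: the difference between the separate, relaxed molecules of the two sides, with the left-hand side subtracted; the four numbers rest on the structures optimised at B3LYP-D3(BJ)/def2-SVP; which member has the lower, that is the more negative, reaction energy is said only for differences above 1.0 kcal/mol.

The 3-furyl member has a reaction energy of -78.7 kcal/mol at M06-2X/def2-TZVP, the methyl member one of -77.7 kcal/mol; neither is named as the lower, since 1.0 kcal/mol is too close to call.

For the reaction energy at ωB97M-V/def2-TZVP the calculation returns -86.0 kcal/mol for the 3-furyl member and -84.4 kcal/mol for the methyl member; the difference comes to 1.6 kcal/mol, and the lower value belongs to the 3-furyl member.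

Run the methyl member's reaction forwards and the 3-furyl member's backwards, on paper: the energy of that exchange is the methyl member's reaction energy less the 3-furyl member's.

Putting ωB97M-V/def2-TZVP in place of M06-2X/def2-TZVP shifts the 3-furyl member's reaction energy by -7.3 kcal/mol and the methyl member's by -6.7 kcal/mol; the difference reads +1.0 kcal/mol at M06-2X/def2-TZVP and +1.6 kcal/mol at ωB97M-V/def2-TZVP and so changes by 0.6 kcal/mol.

For 434 counted pairs from 325 reactions of the class, the median sizes are 7.1 kcal/mol for the shift of a reaction energy and 0.2 kcal/mol for the change of a difference; in eight pairs out of ten the change stays at 0.6 kcal/mol or less; of 235 pairs with a lower member at M06-2X/def2-TZVP, that member is still the lower at ωB97M-V/def2-TZVP in 222, the other one in none, and the call is too close in 13; the pairs counted for the class include this pair.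

On a further pair from this class, carry the difference at M06-2X/def2-TZVP over unchanged; eight times out of ten the difference at ωB97M-V/def2-TZVP lies within 0.6 kcal/mol of that; the lower member stays the lower in 222 of 235 pairs that can be ranked; one reaction energy alone shifts by 7.1 kcal/mol in the median, at least double the 0.2 kcal/mol of a difference; the 0.6 kcal/mol reflects how the differences scatter, not how accurate either level is.

In this pair the difference changes by 0.6 kcal/mol, within the rule's 0.6 kcal/mol; the call is too close at M06-2X/def2-TZVP; at ωB97M-V/def2-TZVP the lower reaction energy belongs to the 3-furyl member.

How often such an estimate holds was counted on some computed cases of the class; for further cases it may hold less often.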